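`C=CC[N:2]=[N+:6]=[N-:1].c1cc(C[C:7]#[CH:8])co1>>C=CC[n:2]1[n:6][n:1][c:7](Cc2ccoc2)[cH:8]1`

`C[N:2]=[N+:6]=[N-:1].c1cc(C[C:7]#[CH:8])co1>>C[n:2]1[n:6][n:1][c:7](Cc2ccoc2)[cH:8]1`

One class holds both reactions shown: taken from left to right as drawn, either one is a 1,3-dipolar cycloaddition of an azide to an alkyne.

The allyl member and the methyl member have the same partner on the left-hand side: a terminal alkyne whose carbons C7 and C8 are triply bonded, with a hydrogen on C8 and, on C7, a methylene link to a furan ring. Beside it stands an organic azide, the chain N2, N6, N1, with a formal positive charge on N6 and a formal negative charge on N1. The right-hand side of each reaction is a single molecule, in which these three nitrogens and the two alkyne carbons make up one five-membered ring, in the sequence N2, N6, N1, C7, C8. It has two bonds that the left-hand side lacks, N2-C8 and N1-C7, and the two formal charges are gone. No link between labelled atoms is gone; C8-C7 is a triple bond on the left-hand side and a ring bond on the right-hand side. The one group that is changed is the substituent on N2: an allyl group in the allyl member, a methyl group in the methyl member. On both sides it is bonded directly to N2, an atom of the new N2-C8 bond; in the allyl member a methylene carbon stands between N2 and the carbon-carbon double bond.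

Which member has the lower, that is the more negative, reaction energy is said only for differences above 1.0 kcal/mol; either member's reaction energy is a difference between the separate, relaxed molecules of the two sides: right-hand side less left-hand side; only the level changes; the reaction energies stay electronic and in the gas phase; the four numbers rest on the structures optimised at B3LYP-D3(BJ)/def2-SVP.

The reaction energies at B3LYP/def2-SVP are -70.0 kcal/mol (the allyl member) and -71.4 kcal/mol (the methyl member); the two differ by 1.4 kcal/mol, with the methyl member the lower.

At B3LYP-D3(BJ)/def2-SVP, -76.7 kcal/mol is computed as the reaction energy of the allyl member, -76.9 kcal/mol as that of the methyl member; with a difference of 0.2 kcal/mol no lower member is named.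

Subtracting the allyl member's reaction energy from the methyl member's gives the energy of a formal exchange: the methyl member's reaction forwards, the allyl member's backwards.

The allyl member's reaction energy shifts by -6.7 kcal/mol between B3LYP/def2-SVP and B3LYP-D3(BJ)/def2-SVP; the methyl member's shifts by -5.5 kcal/mol; with its sign, the difference is -1.4 kcal/mol before and -0.2 kcal/mol after the change, 1.2 kcal/mol apart.

For this class the count runs over 420 pairs, which draw on 327 reactions: the median sizes are 6.4 kcal/mol for the shift of a reaction energy and 0.5 kcal/mol for the change of a difference; in eight pairs out of ten the change stays at 1.0 kcal/mol or less; a lower member is named at B3LYP/def2-SVP in 267 pairs; at B3LYP-D3(BJ)/def2-SVP that member stays lower in 229, gives way in 3, and the call is too close in 35; this pair is part of that count.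

In the case of one more pair from this class, the difference at B3LYP-D3(BJ)/def2-SVP can be put equal to the one at B3LYP/def2-SVP, a rule that is off by 1.0 kcal/mol or less eight times out of ten; the lower member stays the lower in 229 of 267 pairs that can be ranked; single reaction energies are shifted at least twice as much, 6.4 kcal/mol against 0.5 kcal/mol in the median; the 1.0 kcal/mol reflects how the differences scatter, not how accurate either level is.

The rule, applied to this pair, misses by 1.2 kcal/mol, outside the 1.0 kcal/mol allowed; and a ranking is possible at B3LYP/def2-SVP (the methyl member lower) but not at B3LYP-D3(BJ)/def2-SVP.

How often such an estimate holds was counted on some computed cases of the class; for further cases it may hold less often.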